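Look at the two molecules on the board, and leave energies aside for now. Here is the azide, `Fc1c(F)c(F)c([N:9]=[N+:2]=[N-:8])c(F)c1F`. N9 carries the pentafluorophenyl ring, with five fluorines around it. N2 stands in the middle of the chain with a positive formal charge, and N8 is the terminal nitrogen, drawn with a negative formal charge and no substituent. Here is the alkene, `N#CC[CH:5]=[CH2:6]`. C6 is a bare methylene end. C5 carries one hydrogen and the cyanomethyl group, which places the cyano group one carbon away from the double bond.

What can these two partners do? Each end of the azide has to find one end of the alkene. You have two ends on each side, so there are two ways of pairing them.

Here is the path named substituted carbon at terminal nitrogen: `Fc1c(F)c(F)c([N:9]=[N+:2]=[N-:8])c(F)c1F.N#CC[CH:5]=[CH2:6]>>N#CC[C@H:5]1[N:8]=[N:2][N:9](c2c(F)c(F)c(F)c(F)c2F)[CH2:6]1`. On this path N9-C6 forms and N8-C5 forms. Here is the path named substituted carbon at substituted nitrogen: `Fc1c(F)c(F)c([N:9]=[N+:2]=[N-:8])c(F)c1F.N#CC[CH:5]=[CH2:6]>>N#CC[C@H:5]1[N:9](c2c(F)c(F)c(F)c(F)c2F)[N:2]=[N:8][CH2:6]1`. On this path N9-C5 forms and N8-C6 forms. Either way C5-C6 and N2-N9 each drop to a single bond. Both products, `N#CC[C@@H]1CN(c2c(F)c(F)c(F)c(F)c2F)N=N1` and `N#CC[C@@H]1CN=NN1c1c(F)c(F)c(F)c(F)c1F`, hold a ring of five atoms, with three nitrogens and two carbons. Read them carefully, because they differ only in which ring carbon bears the cyanomethyl group relative to the aryl nitrogen.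

What would one expect from the drawings alone? The forecaster reasoned that the pentafluorophenyl ring would drain electron density from the whole azide. The forecaster thought that the filled alkene orbital and the empty azide orbital would carry the main interaction. The forecaster argued that N8 would accept electrons most readily and that C6 would have the larger coefficient in the filled orbital. Pairing N8 with C6 should then bring C5 against N9. The cyanomethyl group was thought to be a weak influence on the alkene. The forecaster expected that the substituted carbon at substituted nitrogen path would have the lower barrier. It guessed a size for that gap as well.

What follows is electronic energy at ωB97M-V/def2-TZVP on geometries from B3LYP-D3(BJ)/def2-SVP in the gas phase, with each barrier counted from the separated molecules, wherever nothing else is named. On the order of the two barriers, the blind forecast that the substituted carbon at substituted nitrogen path would have the lower barrier does not hold: the barrier in electronic energy above the separated molecules at ωB97M-V/def2-TZVP//B3LYP-D3(BJ)/def2-SVP in the gas phase on the substituted carbon at substituted nitrogen path, 17.0 kcal/mol, is higher than that on the substituted carbon at terminal nitrogen path, 15.9 kcal/mol. The blind forecast of 1.5 kcal/mol for the gap by which the substituted carbon at substituted nitrogen path would lie below the other, both barriers taken in electronic energy above the separated molecules at ωB97M-V/def2-TZVP//B3LYP-D3(BJ)/def2-SVP in the gas phase, came out 2.6 kcal/mol too large.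

What do the computed barriers say directly? The barrier in electronic energy above the separated molecules at ωB97M-V/def2-TZVP//B3LYP-D3(BJ)/def2-SVP in the gas phase of the substituted carbon at terminal nitrogen path lies 1.1 kcal/mol below that of the substituted carbon at substituted nitrogen path. The substituted carbon at terminal nitrogen path is favoured over the substituted carbon at substituted nitrogen path, of the paths computed.

Now go to the saddle points themselves. At each transition state the reacting atoms form a ring of five atoms. How far have the new bonds come there? The charges are IAO charges and the bond orders are of Wiberg's kind, in the IAO basis, at B3LYP-D3(BJ)/def2-SVP. Take the path that joins N8 to C5: N9-C6 stands at 35% of its change in bond order at the transition state of the substituted carbon at terminal nitrogen path, and N8-C5 stands at 37% of its change in bond order. Now take the path that joins N8 to C6: N9-C5 stands at 32% of its change in bond order at the transition state of the substituted carbon at substituted nitrogen path, and N8-C6 stands at 41% of its change in bond order. Where do both saddle points stand along their paths? The transition state is early in both paths.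

Next, what do the charges look like on the two azide ends? The charge on N9 at the transition state of the substituted carbon at terminal nitrogen path, -0.16 e, is more positive than that at the transition state of the substituted carbon at substituted nitrogen path, -0.19 e. At the other end, the charge on N8 at the transition state of the substituted carbon at substituted nitrogen path, -0.14 e, and that at the transition state of the substituted carbon at terminal nitrogen path, -0.15 e, are about the same.

Then come the alkene carbons, which have swapped partners between the two paths. The path that joins N8 to C5 has -0.24 e on C6 at the transition state of the substituted carbon at terminal nitrogen path and -0.13 e on C5. The path that joins N8 to C6 has -0.29 e on C6 at the transition state of the substituted carbon at substituted nitrogen path and -0.08 e on C5.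

Where do the two paths end up? The reaction energy in electronic energy between the separate, relaxed molecules of the two sides at ωB97M-V/def2-TZVP//B3LYP-D3(BJ)/def2-SVP in the gas phase on the substituted carbon at terminal nitrogen path, -30.4 kcal/mol, is higher than that on the substituted carbon at substituted nitrogen path, -31.7 kcal/mol.

One comparison remains for you to set beside the barriers you have already seen: the barrier in electronic energy above the separated molecules at B3LYP-D3(BJ)/def2-SVP in the gas phase on the substituted carbon at substituted nitrogen path, 10.4 kcal/mol, and that on the substituted carbon at terminal nitrogen path, 9.8 kcal/mol, are about the same.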